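Bonds to make and break, as drawn in `C=[CH:8]C.N[N:6](N)[CH:4]=O>>C=[C:8](C)[CH:4]=O.N[NH:6]N`: C8-C4 and H8-N6 form, C8-H8 and N6-C4 break. A carbon-carbon bond forms, a hydrogen-nitrogen bond forms, a carbon-hydrogen bond breaks and a carbon-nitrogen bond breaks: this step and the other members of its class, steps that start from two molecules, taken from a public data set and computed anew, share this pattern of bonds. The class takes in which changing bonds share an atom and leaves out all else in a structure; in size the members go up to 10 non-hydrogen atoms. One partner is propene, `C=[CH:8]C`, and its reacting atom is the middle carbon, C8. C8 carries a double bond to the methylene end, a single bond to the methyl group, and H8, a hydrogen on an alkene carbon. The other partner, `N[N:6](N)[CH:4]=O`, is a chain of three nitrogens with N6 in the middle. N6 carries an amino group on each side and the formyl carbon C4. C4 has its double bond to oxygen, its own hydrogen and the single bond to N6. C8, C4, N6 and H8 are the reacting atoms, and at the saddle point they form a ring of four atoms. New in the products: C8 now bears the formyl group where H8 stood, in the unsaturated aldehyde `C=[C:8](C)[CH:4]=O`, and N6 bears the former H8 where C4 stood, in the bare chain of three nitrogens `NNN`. On geometries from B3LYP-D3(BJ)/def2-SVP throughout: electronic energies in the gas phase, with barriers from the separated molecules. From B3LYP-D3(BJ)/def2-SVP to ωB97M-V/def2-TZVP this step's barrier goes from 64.8 kcal/mol to 69.4 kcal/mol: by +4.6 kcal/mol. In its class, 130 steps computed alike, the same change comes to +4.6 kcal/mol in the median and to between +3.1 kcal/mol and +6.4 kcal/mol in eight of ten: this step lies inside that span. Take the barrier at B3LYP-D3(BJ)/def2-SVP of a next step computed alike and add the median of its class; the barrier at ωB97M-V/def2-TZVP should lie within 1.8 kcal/mol of that: of the steps counted, eight of ten or more bear that out. Two distances for this step: 4.6 kcal/mol between its barriers at B3LYP-D3(BJ)/def2-SVP and at ωB97M-V/def2-TZVP as they stand, 0.0 kcal/mol once the median is added (69.4 kcal/mol): the latter is within the allowance. This step is itself among the 130 steps counted.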